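`CN(C)C(=O)[C:1](/[CH:9]=[CH:6]\[CH:7]=[CH2:5])=[CH2:3]`

As drawn, one substituent stands on the reacting chain: a dimethylamide group, bonded through its carbonyl carbon to C1. Every other position of the chain carries hydrogen. C3 and C5 are methylene ends, each with two hydrogens, while C9, C6 and C7 carry one hydrogen each. C1 is thus the one carbon of the chain that bears no hydrogen, and it stands next to the end atom C3. The reactant is `CN(C)C(=O)[C:1](/[CH:9]=[CH:6]\[CH:7]=[CH2:5])=[CH2:3]`. Read from one end, its chain of six carbons runs C3, C1, C9, C6, C7, C5, and three double bonds alternate with two single bonds along it: C1-C3, C6-C9 and C5-C7 are the double bonds. The double bond between C6 and C9 is drawn cis, with C1 and C7 on the same side of it.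

The step joins the two methylene ends of this one molecule: C5-C3 forms, and it is the one new bond. C1-C3 drops to a single bond, and so do C6-C9 and C5-C7. C9-C1 rises to a double bond, and C7-C6 rises to a double bond. Three double bonds of the open chain thus become two double bonds and one new single bond.

The product is `CN(C)C(=O)[C:1]1=[CH:9][CH:6]=[CH:7][CH2:5][CH2:3]1`, a six-membered ring of carbon atoms with two double bonds. Around the ring the order is C1, C9, C6, C7, C5, C3, and back to C1. The dimethylamide group stays on C1, now a ring carbon. C3 and C5 are neighbouring ring methylene groups, each still with two hydrogens, and C3 is the ring neighbour of C1. C9, C6 and C7 keep one hydrogen each. The atoms of the dimethylamide group stay outside the ring, and its two methyl groups remain on nitrogen.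

As drawn, this reaction is a 6 pi electrocyclic ring closure; a card of that class is counted over 39 such reactions that we have computed ourselves, each with a path that joins its two ends; all of them start from a 2-substituted hexatriene. The level is ωB97M-V/def2-TZVP//B3LYP-D3(BJ)/def2-SVP in the gas phase, the energies are electronic, and a barrier counts from the minimum at the reactant end of the path. On the card the middle eight tenths of the barriers run from 21.2 kcal/mol to 24.1 kcal/mol, around a median of 22.8 kcal/mol. Tried on its own members, each left out in turn, the median of the others misses the calculated barrier by 1.0 kcal/mol on the mean; 90% of these estimates lie within two kcal/mol. Left out in its turn, this reaction is given 22.9 kcal/mol. Computed for this reaction itself, the barrier is 20.6 kcal/mol. Among the card's barriers this one lies under the lower end of the span that holds eight of ten. The estimate came out 2.3 kcal/mol too high, a miss larger than the card's mean error of 1.0 kcal/mol. At the saddle point, for C5-C3 the card's middle eight tenths run from 2.27 Å to 2.29 Å, the card's estimate is 2.28 Å, the calculated length 2.27 Å. The saddle point is early, judged by how far the bond changes have come.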